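`C[C:4]1=[C:3](F)[CH2:5][S:1](=O)(=O)[CH2:8]1>>C[C:4]([C:3](F)=[CH2:5])=[CH2:8].O=[S:1]=O`

`CC(C)[C:3]1=[C:4](C)[CH2:8][S:1](=O)(=O)[CH2:5]1>>CC(C)[C:3]([C:4](C)=[CH2:8])=[CH2:5].O=[S:1]=O`

The two reactions drawn here belong to one class: read from left to right, each is a cheletropic loss of sulfur dioxide from a 3-sulfolene to a diene.

The fluoro member and the isopropyl member start from the same kind of ring: five atoms, four of them carbon and one sulfur, with two oxygens on the sulfur. In both, S1 sits between the ring methylene carbons C5 and C8, and the ring double bond joins C3 to C4. C5 is attached to C3, C8 is attached to C4, and C4 carries a methyl group. The reacting bonds are the same in both reactions. C5-S1 and C8-S1 break, and the ring opens. C3-C4 drops to a single bond. C5-C3 rises to a double bond, and C4-C8 rises to a double bond. The one group that changes stands on C3: a fluorine in the fluoro member, an isopropyl group in the isopropyl member. C3 is a carbon of the drawn ring double bond, holds no bond to sulfur, and stands directly next to C5, one end of a breaking bond. Each reaction gives two products: sulfur dioxide and an open-chain diene with methylene ends at C5 and C8, the methyl group on C4 and the changed group on C3.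

No structure is optimised anew for either level: the geometries are those of B3LYP-D3(BJ)/def2-SVP; no lower barrier is named where the two lie within 1.0 kcal/mol; all barriers here are electronic energies in the gas phase; a barrier means, for both members, the height above the reactant at its lowest located minimum. At M06-2X/def2-TZVP the barrier is 32.0 kcal/mol for the fluoro member and 33.6 kcal/mol for the isopropyl member; the gap is 1.6 kcal/mol, and the lower barrier is the fluoro member's. The fluoro member's barrier stands at 33.9 kcal/mol and the isopropyl member's at 35.8 kcal/mol at ωB97M-V/def2-TZVP; the gap is 1.9 kcal/mol, and the lower barrier is the fluoro member's. With the change of level the fluoro member's barrier moves by +1.9 kcal/mol and the isopropyl member's by +2.2 kcal/mol; taken as the isopropyl member's barrier less the fluoro member's, the gap is +1.6 kcal/mol at M06-2X/def2-TZVP and +1.9 kcal/mol at ωB97M-V/def2-TZVP, a move of 0.3 kcal/mol. Across 397 counted pairs of 293 reactions in this class, a gap moves by 0.2 kcal/mol in the median where a barrier moves by 2.1 kcal/mol (sizes alone), and by 0.4 kcal/mol or less in eight pairs of ten; among the 240 pairs with a called gap at M06-2X/def2-TZVP the order is the same at ωB97M-V/def2-TZVP for 227, the other way round for none and too close to call for 13; the count takes in this pair too. With a further pair of the class in view, take the gap at M06-2X/def2-TZVP as the estimate of the gap at ωB97M-V/def2-TZVP, usually to within 0.4 kcal/mol; against a gap's 0.2 kcal/mol, a barrier's own median move is 2.1 kcal/mol: twice as much or more; these numbers are on the change of level alone, not on how true either level is. With 0.3 kcal/mol, the move of this pair's gap lies within the allowance of 0.4 kcal/mol; and the order stands: the lower barrier is the fluoro member's at M06-2X/def2-TZVP and at ωB97M-V/def2-TZVP.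

How often such an estimate holds was counted on some computed cases of the class; for further cases it may hold less often.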